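`COc1cc[c:4](-[c:7]2[n:6][o:2][c:9](=O)[o:8]2)cc1>>COc1cc[c:4]([N:6]=[C:7]=[O:8])cc1.O=[C:9]=[O:2]`

`O=[c:9]1[o:2][n:6][c:7](-[c:4]2cccnc2)[o:8]1>>O=[C:9]=[O:2].c1cnc[c:4]([N:6]=[C:7]=[O:8])c1`

As drawn, from left to right, either reaction is a loss of carbon dioxide from a dioxazolone to an isocyanate (the Lossen type).

Both members share one reacting ring: a five-membered dioxazolone ring of C7, N6, O2, C9 and O8, with a carbonyl oxygen outside the ring on C9. In this ring, C7 is bonded to N6 and O8, N6 to O2, and C9 to O2 and O8. The bond changes are also shared. C4, the aromatic ring atom bonded to C7, passes from C7 to N6: C4-N6 forms and C4-C7 breaks. N6-O2 and C9-O8 break as well, which opens the ring. C7-O8 rises to a double bond, and so does O2-C9. The one group that is changed is the group on C7. In the 4-methoxyphenyl member it is a benzene ring with a methoxy group para to C4; in the 3-pyridyl member it is a pyridine ring with its nitrogen meta to C4. Either group is attached through C4, an atom that gains one bond and loses another, while the methoxy group and the pyridine nitrogen stand further off. The products are carbon dioxide, from C9, O2 and the carbonyl oxygen, and an aryl isocyanate, with N6, C7 and O8 on C4.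

A barrier means, for both members, the height above the reactant at its lowest located minimum; a gap is called only where it is larger than 1.0 kcal/mol; one set of geometries, from the gas phase, serves both media; electronic energy and the level B3LYP-D3(BJ)/def2-SVP apply to every barrier here. In the gas phase the barrier is 41.5 kcal/mol for the 4-methoxyphenyl member and 42.2 kcal/mol for the 3-pyridyl member; at 0.7 kcal/mol apart the two are too close to call. The 4-methoxyphenyl member comes to a barrier of 40.5 kcal/mol in a conductor-like polarizable continuum model of toluene, the 3-pyridyl member to one of 42.2 kcal/mol; the 4-methoxyphenyl member's is the lower by 1.7 kcal/mol. The change from the gas phase to the conductor-like model of toluene moves the 4-methoxyphenyl member's barrier by -1.0 kcal/mol and the 3-pyridyl member's by 0.0 kcal/mol; the gap, the 3-pyridyl member's barrier less the 4-methoxyphenyl member's, goes from +0.7 kcal/mol to +1.7 kcal/mol: a move of 1.0 kcal/mol. With 269 pairs of 190 reactions of this class counted, the same change of medium moves a barrier by 0.4 kcal/mol in the median and a pair's gap by 0.2 kcal/mol, sizes without sign; eight of ten gaps move by 0.5 kcal/mol or less; the order that is called in the gas phase, in 63 pairs, stands in the conductor-like model of toluene in 54, is turned round in none and is too close to call in 9; this pair is among those counted. As for a further pair of this class, the gap in the conductor-like model of toluene is estimated as the gap in the gas phase, plus or minus 0.5 kcal/mol in eight cases of ten; a single barrier is another matter: its median move, 0.4 kcal/mol, is at least twice the gap's, 0.2 kcal/mol; these numbers leave aside how near the continuum model comes to the truth. Here the gap moves by 1.0 kcal/mol, which is beyond the allowance of 0.5 kcal/mol; the order of the two is too close to call in the gas phase and called in the conductor-like model of toluene, with the 4-methoxyphenyl member the lower.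

How often such an estimate holds was counted on some computed cases of the class; for further cases it may hold less often.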